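What happens in this step, `C[S@+:7]([CH2-:9])[CH2:4][CH2:5]C#N>>C[S:7][CH3:9].N#C[CH:5]=[CH2:4]`?

Start with the groups on the reacting atoms. S7 bears the positive charge and three carbons: a methyl group, C9 and C4. C9 is a methylene carbon with the negative charge. C4 is a methylene carbon bonded to C5, and C5 carries the cyano group and two hydrogens, one of them H5. The step drawn here, read from left to right, is an alpha',beta elimination of a free sulfonium ylide over five centres, the ylide carbon taking the beta hydrogen, giving an alkene and a sulfide. The H5-C5 bond breaks and H5-C9 forms, and C4-S7 breaks as well. C5-C4 rises to a double bond. C9 ends as a methyl group in the sulfide `C[S:7][CH3:9]`. C5 and C4 are the double-bonded carbons of the alkene `[CH2:4]=[CH:5]C#N`. Neither product carries a formal charge. At the saddle point H5, C9, S7, C4 and C5 form a ring of five atoms.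

The barriers told here are electronic energies, all at B3LYP-D3(BJ)/def2-SVP; the zero of every barrier is the reactant at its lowest located minimum; the geometries are those optimised in the gas phase, and a solvent model enters by single-point energies on them. The barrier of this step is 6.9 kcal/mol in the gas phase, 5.2 kcal/mol in a conductor-like polarizable continuum model of acetonitrile: a change of -1.7 kcal/mol. Among the steps counted for the class, 62 in all, the shifts centre on a median of +1.2 kcal/mol, with eight of ten inside +0.3 kcal/mol to +2.2 kcal/mol; this step, itself counted, lies below that span. Where a further step of this class comes in, its barrier in the gas phase plus 1.2 kcal/mol stands for the one in the conductor-like model of acetonitrile; the margin on that is 1.0 kcal/mol, the span's greatest distance from the median; the margin takes up the spread of the shift: how near a continuum model comes to a real solvent is another matter; the margin of this class is larger than half of its median shift (1.0 kcal/mol against 1.2 kcal/mol): in eight of ten counted steps the barrier shifts the same way, by +0.3 kcal/mol at one end and +2.2 kcal/mol at the other, so the class gives the direction and not the size. This step's barrier by the rule is 6.9 kcal/mol plus 1.2 kcal/mol, which is 8.1 kcal/mol; computed in the conductor-like model of acetonitrile, the barrier is 5.2 kcal/mol, so that 2.9 kcal/mol lies between the two, outside the margin; had nothing been added, only 1.7 kcal/mol would lie between the two: this step is served better without the rule.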